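The forecaster could see the structures, the bonds that change, the level of theory and the medium; it could see no number of the calculation. You start from the same seat today, so look at the drawing with it: `Brc1ccc(-[n:7]2[n:8][cH:4][n:9][n:6]2)cc1>>Brc1ccc([N-:7][N+:8]#[CH:4])cc1.[N:9]#[N:6]`. The step drawn here, read from left to right, is a loss of dinitrogen from a 2-substituted tetrazole to a nitrile imine.

Read the labels with me. On the left stands a five-membered ring that carries a bromophenyl group. N7 bears that group. Walk round the ring from N7 and you meet N8, C4, N9 and N6, and N6 is bonded back to N7. Two ring bonds break, C4-N9 and N7-N6. That frees N9 and N6 as dinitrogen, the second product. The first product keeps N7, N8 and C4 as an open chain on the aryl ring, drawn with a negative charge on N7 and a positive charge on N8.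

What would you make of that with no computer at hand? The forecaster reasoned that a very strong triple bond would form in the dinitrogen. It reasoned that an aromatic ring would be destroyed, and that the nitrile imine would be a high-energy dipole. The forecaster concluded that the enthalpy of the step should be clearly uphill. And the barrier? The forecaster inferred that an uphill fragmentation of such a ring should have a high barrier. Where on the path should the transition state lie? The forecaster judged that it should resemble the products and be late. It pictured both breaking bonds already stretched beyond normal bonding distances at that point.

Now to the calculation. A word on the energies that follow: unless something else is named, an energy here is a free energy (low modes after Grimme, 1 atm) at B3LYP-D3(BJ)/def2-TZVP on geometries from B3LYP-D3(BJ)/def2-SVP in the gas phase and a barrier is counted from the reactant at its lowest located minimum. The overall step comes out with a reaction energy of -2.3 kcal/mol in free energy (low modes after Grimme, 1 atm) between the separate, relaxed molecules of the two sides at B3LYP-D3(BJ)/def2-TZVP//B3LYP-D3(BJ)/def2-SVP in the gas phase. How high is the pass on the way there? The calculation gives a barrier that comes to 31.7 kcal/mol in free energy (low modes after Grimme, 1 atm) above the reactant at its lowest located minimum at B3LYP-D3(BJ)/def2-TZVP//B3LYP-D3(BJ)/def2-SVP in the gas phase. The blind forecast of 37.0 kcal/mol for the barrier in free energy (low modes after Grimme, 1 atm) above the reactant at its lowest located minimum at B3LYP-D3(BJ)/def2-TZVP//B3LYP-D3(BJ)/def2-SVP in the gas phase proved 5.3 kcal/mol too high.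

Does the path stop anywhere on its way? The path runs in two stages through a single transition state, with no minimum between them.

Now look at the breaking bonds, one at a time. Take the carbon-nitrogen bond. The optimised ring has C4-N9 measuring 1.36 Å at the reactant end of the path, and the transition state has C4-N9 measuring 1.77 Å at the transition state. The forecast of 2.05 Å for C4-N9 proved 0.28 Å too long.

Then the nitrogen-nitrogen bond. Here the ring has N7-N6 measuring 1.33 Å at the reactant end of the path, and the transition state has N7-N6 measuring 2.29 Å at the transition state. The forecast of 2.20 Å for N7-N6 proved 0.09 Å too short, which counts as a hit.

How far has each bond come at the saddle point? For that you need one more convention: bond orders are Wiberg bond orders in the IAO basis and charges are IAO charges, at B3LYP-D3(BJ)/def2-SVP. The structure there carries a bond order of 0.54 for C4-N9 at the transition state and a bond order of 0.26 for N7-N6. Two further bonds complete the view, with a bond order of 1.89 for C4-N8 and a bond order of 2.57 for N6-N9. And the atom that bears the aryl ring? The calculation has 0.15 e on N7 at the reactant end of the path and -0.18 e on N7 at the transition state. For the ring carbon you read 0.04 e on C4 at the reactant end of the path and -0.07 e on C4 at the transition state. Put the bond orders on a common scale and you get this: C4-N9 has made 60% of its change in bond order, and N7-N6 has made 80% of its change in bond order. The two breaking bonds have made 70% of their change in bond order on average. The blind forecast that the transition state would be late holds: the saddle point is late.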